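Begin with what the forecaster could see: the structures, the bonds that change, the level and the medium. It could see no number of the calculation, and neither do you at this point. So start where it started, with the step as drawn: `CC(C)(C)OC(=O)[C:4]([CH2:3][O:1][CH:6]=[CH2:5])=[CH2:9]>>CC(C)(C)OC(=O)[C:4](=[CH2:3])[CH2:9][CH2:5][CH:6]=[O:1]`.

As drawn, from left to right, this step is a Claisen-type [3,3]-sigmatropic rearrangement of an allyl vinyl or allyl aryl ether, sulfide or amine.

What can you read off the drawing? On the left, O1 is bonded to C3 and to C6, and C6 is double-bonded to C5. C3 is joined to C4, and C4 carries the tert-butyl ester and a double bond to C9. Which bonds have to change? C5-C9 forms and O1-C3 breaks. In the same step C6-O1 rises to a double bond, and so does C3-C4. C5-C6 drops to a single bond, and C4-C9 does likewise. On the right you therefore find a carbonyl group at C6, a chain running through C5 and C9 to C4, and a new double bond between C4 and C3. Walk from O1 through C3, C4, C9, C5 and C6 and back to O1, and you have counted the ring of six reacting atoms.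

Now put yourself in the forecaster's place. How high would the barrier be, and what would the saddle point look like? The forecaster pictured those six atoms in the boat form. The forecaster reasoned that eclipsing along the forming and breaking bonds should push a boat above the chair. The forecaster expected the ester on C4 to lower the barrier somewhat, on the mistaken premise that C4 should take on allylic character; C4 is the middle carbon of the allyl unit, and allylic charge or radical character falls on the ends, C3 and C9. The forecaster thought that the ester should also make C9 a slightly better acceptor toward C5. The forecaster concluded that the chair barrier of the parent system would come down a little with the ester and go up again with the boat. The forecaster expected the breaking carbon-oxygen bond to be clearly stretched. The forecaster also expected the forming carbon-carbon bond to stay the longer of the two. The forecaster judged the bonds to be about equally made and broken, so the transition state should be central.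

Now the calculation, and the barrier comes up straight away. The level is ωB97M-V/def2-TZVP//B3LYP-D3(BJ)/def2-SVP in the gas phase, the energies are given in electronic energy and a barrier is counted from the reactant at its lowest located minimum, unless something else is named. The transition state computed for this step is a boat; the chair lies lower in energy. The calculation gives a 35.1 kcal/mol barrier at ωB97M-V/def2-TZVP//B3LYP-D3(BJ)/def2-SVP in the gas phase, in electronic energy, above the reactant at its lowest located minimum. The blind forecast of 32.0 kcal/mol for the barrier in electronic energy above the reactant at its lowest located minimum at ωB97M-V/def2-TZVP//B3LYP-D3(BJ)/def2-SVP in the gas phase lies 3.1 kcal/mol under the calculated value.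

And where does the step end? Next comes a -18.1 kcal/mol reaction energy at ωB97M-V/def2-TZVP//B3LYP-D3(BJ)/def2-SVP in the gas phase, in electronic energy, between the reactant and the product, each at its lowest located minimum.

What moves at the saddle point? The optimised structure has a single imaginary frequency of 514i cm-1, and the path has a single stage. In that mode, of the stretching of the two forming and breaking bonds in the imaginary mode, O1-C3 makes up 57%.

Turn to the bond that breaks. Along the path you meet O1-C3 at 1.42 Å at the reactant end of the path, then O1-C3 at 1.86 Å at the transition state. The forecast of 1.98 Å for O1-C3 is 0.12 Å longer than the calculated value and counts as a hit.

What about the bond that forms? The finished bond shows C5-C9 at 1.55 Å at the product end of the path, and the saddle point shows C5-C9 at 2.29 Å at the transition state. The forecast of 2.25 Å for C5-C9 is 0.04 Å shorter than the calculated value and counts as a hit.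

Lengths are one measure, and bond orders and charges are another. The bond orders are of Wiberg's kind, in the IAO basis and the charges are IAO charges, at B3LYP-D3(BJ)/def2-SVP. At O1 you meet O1 with a charge of -0.32 e at the reactant end of the path, then O1 with a charge of -0.40 e at the transition state. At C3 you meet C3 with a charge of -0.04 e at the reactant end of the path, then C3 with a charge of -0.09 e at the transition state.

Where does the saddle point stand between the two ends? The computed structure has a bond order of 0.47 for O1-C3 and a bond order of 0.35 for C5-C9. Around the ring you also find a bond order of 1.40 for C6-O1 and a bond order of 1.50 for C5-C6. The remaining pair is a bond order of 1.32 for C3-C4 and a bond order of 1.45 for C4-C9. O1-C3 has made 49% of its change in bond order, and C5-C9 has made 36% of its change in bond order. The two forming and breaking bonds have made 43% of their change in bond order on average, and the saddle point has a synchronicity of 0.84 at the transition state. The blind forecast that the transition state would be central holds: this is a central transition state.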